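Both paths start from the same two molecules, the dipole `FC(F)[C:5]#[N+:4][S-:3]` and the imine `C/[CH:1]=[N:8]/c1ccc(Cl)cc1`. The dipole carries a difluoromethyl group on C5, and C5 is joined through N4 to the terminal S3. The imine has C1, which bears a methyl group, doubly bonded to N8, which bears the chlorophenyl ring.

The fork lies in which end of the dipole meets which end of the imine. In the carbon to dipole sulfur path, drawn as `FC(F)[C:5]#[N+:4][S-:3].C/[CH:1]=[N:8]/c1ccc(Cl)cc1>>C[C@H:1]1[S:3][N:4]=[C:5](C(F)F)[N:8]1c1ccc(Cl)cc1`, C5-N8 and S3-C1 form, and the product is `C[C@H]1SN=C(C(F)F)N1c1ccc(Cl)cc1`. The carbon to dipole carbon path, drawn as `FC(F)[C:5]#[N+:4][S-:3].C/[CH:1]=[N:8]/c1ccc(Cl)cc1>>C[C@H:1]1[C:5](C(F)F)=[N:4][S:3][N:8]1c1ccc(Cl)cc1`, forms C5-C1 and S3-N8 and ends in `C[C@H:1]1[C:5](C(F)F)=[N:4][S:3][N:8]1c1ccc(Cl)cc1`. The carbon to dipole carbon path: this way round is one of two ways in which these two partners could add; calculation alone does not settle which way such partners take in an experiment. Each of these two products holds a five-membered ring. On both paths C1-N8 drops to a single bond, and C5-N4, drawn triple in the dipole, is drawn double in the product.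

Three questions are open. How far have the new bonds come at each transition state? How high is each barrier? And what sets the two transition states apart?

For the share of each change already made, the measure is the bond order: the bond orders are of Wiberg's kind, in the IAO basis, at B3LYP-D3(BJ)/def2-SVP. The carbon to dipole sulfur path comes first. The optimised structure has C5-N8 at 1.99 Å and S3-C1 at 2.95 Å at the transition state of the carbon to dipole sulfur path. With those distances, the two forming bonds have made 24% of their change in bond order on average. Turning to the other pairing, the calculation has C5-C1 at 2.07 Å and S3-N8 at 2.81 Å at the transition state of the carbon to dipole carbon path. At that geometry, the two forming bonds have made 30% of their change in bond order on average. Which of the two new bonds has come further on this path? C5-C1 is further along than S3-N8 at the transition state of the carbon to dipole carbon path.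

With both geometries in hand, the energies come next. Unless something else is named, an energy here is an electronic energy at ωB97M-V/def2-TZVP on geometries from B3LYP-D3(BJ)/def2-SVP in the gas phase, and a barrier is counted from the separated molecules. How high is each barrier, then? In the calculation, from the carbon to dipole carbon path to the carbon to dipole sulfur path the barrier in electronic energy above the separated molecules at ωB97M-V/def2-TZVP//B3LYP-D3(BJ)/def2-SVP in the gas phase goes down by 12.6 kcal/mol, from 11.7 kcal/mol to -0.9 kcal/mol. With these two barriers in view, the carbon to dipole sulfur path is favoured over the carbon to dipole carbon path, of the paths computed.

What sets the two transition states apart? One measure is the progress of bond making: the mean share of their change in bond order that the two forming bonds have made at the transition state of the carbon to dipole sulfur path, 24%, is smaller than that at the transition state of the carbon to dipole carbon path, 30%. Where does each stand on its path? The transition state is early in both paths. Next comes the balance between the two new bonds, and here the synchronicity at the transition state of the carbon to dipole carbon path, 0.73, and that at the transition state of the carbon to dipole sulfur path, 0.76, are about the same. The two products are different molecules, and their energies are the next thing to ask about: the reaction energy in electronic energy between the separate, relaxed molecules of the two sides at ωB97M-V/def2-TZVP//B3LYP-D3(BJ)/def2-SVP in the gas phase on the carbon to dipole sulfur path, -53.0 kcal/mol, is lower than that on the carbon to dipole carbon path, -43.7 kcal/mol. How do the two barriers look on the method that gave the geometries? The barrier in electronic energy above the separated molecules at B3LYP-D3(BJ)/def2-SVP in the gas phase on the carbon to dipole carbon path, 3.1 kcal/mol, is higher than that on the carbon to dipole sulfur path, -4.8 kcal/mol.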